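Look at this step with me: `C[C:4](=[NH2+])[N:5]([NH-:1])[CH3:6]>>[H]/[N:1]=[N:5]\[C:4](C)(N)[CH3:6]`. The forecaster judged the reactant a charge-separated species that would be very high in energy. What can you read off the drawing yourself? N1 stands on N5, and N5 stands on C4. C4 also carries the imino nitrogen and a methyl group of its own. The methyl carbon C6 sits on N5, the bond C6-N5 breaks, and the bond C4-C6 forms.

And the product? The forecaster reasoned that the product would turn the charged pair into a neutral azo linkage and a neutral amino group on C4. The step should therefore be strongly exothermic. In the forecaster's view N1 would push the methyl off N5 and C4 would pull it across. The positive imino nitrogen should make C4 electron-poor. Both ends should cooperate. The forecaster assumed that bridging a methyl would cost something, but it reasoned that the drive should bring the barrier down. The forecaster concluded that the transition state would be early. It expected C6-N5 to be stretched only modestly and C4-C6 to stay long.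

Now the energies. The level is ωB97M-V/def2-TZVP//B3LYP-D3(BJ)/def2-SVP in the gas phase and the energies are given in electronic energy, unless something else is named; a barrier is counted from the minimum at the reactant end of the path. Where do the two ends of the path stand? The calculation has a -20.1 kcal/mol reaction energy in electronic energy between the minima at the two ends of the path at ωB97M-V/def2-TZVP//B3LYP-D3(BJ)/def2-SVP in the gas phase. How high is the pass between them? The climb comes out as a 50.4 kcal/mol barrier in electronic energy above the minimum at the reactant end of the path at ωB97M-V/def2-TZVP//B3LYP-D3(BJ)/def2-SVP in the gas phase. The blind forecast of 22.0 kcal/mol for the barrier in electronic energy above the minimum at the reactant end of the path at ωB97M-V/def2-TZVP//B3LYP-D3(BJ)/def2-SVP in the gas phase lies 28.4 kcal/mol under the calculated value. The saddle point itself has a single imaginary frequency of 429i cm-1, and the path has a single stage.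

Next, the geometry, starting with the bond that breaks. The optimised structures have C6-N5 measuring 1.46 Å at the reactant end of the path, and then C6-N5 measuring 1.98 Å at the transition state. The forecast of 1.80 Å for C6-N5 is 0.18 Å shorter than the calculated value. What about the bond that forms? You find C4-C6 measuring 1.53 Å at the product end of the path, and then C4-C6 measuring 2.28 Å at the transition state. The forecast of 2.15 Å for C4-C6 is 0.13 Å shorter than the calculated value and counts as a hit.

Now let us look inside the bonds. The charges are IAO charges and the bond orders are of Wiberg's kind, in the IAO basis, at B3LYP-D3(BJ)/def2-SVP. For the two bonds that form and break, you read a C4-C6 bond order of 0.27 at the transition state and a C6-N5 bond order of 0.42. Beside them stand an N5-N1 bond order of 1.52 and a C4-N5 bond order of 1.25. Next come the charges on the atoms of the breaking bond. For the nitrogen, the path has 0.08 e on N5 at the reactant end of the path and -0.06 e on N5 at the transition state. For the methyl carbon, it has -0.29 e on C6 at the reactant end of the path and -0.40 e on C6 at the transition state.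

What moves at the saddle point? C6-N5 makes up 93% of the stretching of the two forming and breaking bonds in the imaginary mode, and C4-C6 makes up 7% of the stretching of the two forming and breaking bonds in the imaginary mode. How far have the two bonds come? C4-C6 stands at 27% of its change in bond order at the transition state, and C6-N5 stands at 58% of its change in bond order. Along the path C4-C6 lags behind C6-N5. On average the two forming and breaking bonds stand at 42% of their change in bond order at the transition state. The blind forecast that the transition state would be early does not hold: the transition state is central.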